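The hydrogen member: `O=[S:3]1(=O)[CH2:4][CH:6]=[CH:8][CH2:7]1>>O=[S:3]=O.[CH2:4]=[CH:6][CH:8]=[CH2:7]`. The tert-butyl member: `CC(C)(C)[C:8]1=[CH:6][CH2:4][S:3](=O)(=O)[CH2:7]1>>CC(C)(C)[C:8]([CH:6]=[CH2:4])=[CH2:7].O=[S:3]=O`. As drawn, from left to right, either reaction is a cheletropic loss of sulfur dioxide from a 3-sulfolene to a diene.

Same in both: a five-membered ring of one sulfur and four carbons, with two oxygens on the sulfur and one carbon-carbon double bond in the ring. The labels line up across the two members, and the bond changes are identical, which saves telling them twice. S3 is bonded to the methylene carbons C4 and C7, C4 is bonded to C6, C7 is bonded to C8, and the ring double bond joins C6 and C8. C4-S3 breaks and C7-S3 breaks; no bond forms. As drawn, C4-C6 rises to a double bond, C8-C7 rises to a double bond, and C6-C8 drops to a single bond.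

The one change is the group on C8: hydrogen in the hydrogen member, tert-butyl in the tert-butyl member. C8 is a ring alkene carbon and an end of neither breaking bond. It sits right next to C7, which loses its bond to S3, and two bonds away from C4. Products: S3 leaves with its two oxygens as sulfur dioxide in both. The hydrogen member gives butadiene, and the tert-butyl member gives the four-carbon diene with tert-butyl on the inner carbon C8.

Which barrier is the lower is said only for gaps over 1.0 kcal/mol; the two barriers have the same kind of zero: the reactant at its lowest located minimum; the barriers are given in electronic energy, all of them at B3LYP-D3(BJ)/def2-SVP; one set of geometries, from the gas phase, serves both media. In the gas phase the barrier is 19.3 kcal/mol for the hydrogen member and 20.9 kcal/mol for the tert-butyl member; the hydrogen member's is the lower by 1.6 kcal/mol. In a conductor-like polarizable continuum model of acetonitrile, the hydrogen member has a barrier of 21.0 kcal/mol and the tert-butyl member one of 22.5 kcal/mol: the two lie 1.5 kcal/mol apart, and the hydrogen member has the lower barrier. The hydrogen member's barrier moves by +1.7 kcal/mol from the gas phase to the conductor-like model of acetonitrile, the tert-butyl member's by +1.6 kcal/mol: the gap (the tert-butyl member's barrier less the hydrogen member's) goes from +1.6 kcal/mol to +1.5 kcal/mol and so moves by 0.1 kcal/mol. For the 397 pairs counted in this class, which 293 reactions make up, 0.9 kcal/mol is the median size of a barrier's move and 0.7 kcal/mol that of a gap's; eight of ten gaps move by 1.5 kcal/mol or less; 225 of the pairs have a gap that is called in the gas phase: in the conductor-like model of acetonitrile the order is kept in 173 of these, turned round in 1 and too close to call in 51; this pair is among those counted. Where a further pair of the class comes in, what the gap is in the gas phase serves as the estimate in the conductor-like model of acetonitrile, and eight of ten stay within 1.5 kcal/mol of that; the barriers themselves move somewhat further: 0.9 kcal/mol in the median against 0.7 kcal/mol, less than twice as far; these numbers leave aside how near the continuum model comes to the truth. Worked on this pair: a move of 0.1 kcal/mol, within the allowance of 1.5 kcal/mol; the hydrogen member has the lower barrier in the gas phase and in the conductor-like model of acetonitrile alike: the order holds.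

How often such an estimate holds was counted on some computed cases of the class; for further cases it may hold less often.

B3LYP-D3(BJ)/def2-SVP puts the gas-phase barriers too low: on the same geometries ωB97M-V/def2-TZVP gives 33.4 kcal/mol for the hydrogen member and 35.8 kcal/mol for the tert-butyl member.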